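`C[C:10]1=[C:1](c2ccco2)[N:4](C)[C:8](=[O:3])[C:7]1=[O:5]`

The reactant is built on a five-membered ring that holds one nitrogen and four carbons. Two carbonyl carbons stand side by side in it: C8 carries O3, C7 carries O5, and C8-C7 joins them. The ring nitrogen N4 carries a methyl group and is bonded to C8 on one side and to C1 on the other. C1 carries a furyl group and is double-bonded to C10, which carries another methyl group and is bonded to C7, and that completes the ring. Drawn in full, with labels on the reacting atoms, the step is `C[C:10]1=[C:1](c2ccco2)[N:4](C)[C:8](=[O:3])[C:7]1=[O:5]>>C[C:10](/[C:1](c1ccco1)=[N:4]/C)=[C:7]=[O:5].[C-:8]#[O+:3]`.

As drawn, from left to right, this step is a loss of carbon monoxide from a pyrrole-2,3-dione to an imidoylketene.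

The drawing fixes the bookkeeping. Two bonds break, N4-C8 and C8-C7, and both belong to C8, which leaves the ring with O3 as carbon monoxide. N4-C1 rises to a double bond, C10-C1 drops to a single bond, C7-C10 rises to a double bond, and C8-O3 rises to a triple bond. What remains is an open chain in which C1 keeps the furyl group, N4 keeps its methyl group, C10 keeps the other methyl group and C7 keeps O5.

From these structures alone, a forecaster could ask whether the two breaking bonds at C8 were equivalent. The forecaster reasoned that C8-C7 would have no support from delocalisation, while the amide bond N4-C8 would gain strength from the nitrogen lone pair. It expected C8-C7 to lengthen first and N4-C8 to give way only afterwards. The path should then run in two stages, with the carbon-carbon cleavage leading and the nitrogen-carbon cleavage coming second. The forecaster reasoned that the loss of carbon monoxide would be electronically uphill, so the transition state should be late. The forecaster assumed that the furyl group and the methyl group would stabilise the developing imine and ketene, and it reasoned that the amide bond would still exact a real price in energy.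

The questions for the calculation can now be put in terms of two distances and the energy that goes with them. By bond order is meant the Wiberg bond order in the IAO basis. Unless something else is named, an energy here is an electronic energy at B3LYP-D3(BJ)/def2-SVP in the gas phase, and a barrier is counted from the minimum at the reactant end of the path.

The atom to watch is C8, with its two ring bonds: at 3% of the stretch of the path in which the bonds change the electronic energy at B3LYP-D3(BJ)/def2-SVP in the gas phase is 12.6 kcal/mol above the minimum at the reactant end of the path, with N4-C8 at 1.41 Å (bond order 1.09), C8-C7 at 1.71 Å (0.79).

Where on this path does the saddle point lie, and how high is it? The transition state comes at 58% of the stretch of the path in which the bonds change. At that saddle point the calculation places a 52.5 kcal/mol barrier in electronic energy above the minimum at the reactant end of the path at B3LYP-D3(BJ)/def2-SVP in the gas phase. Beside it stands a 48.1 kcal/mol barrier in electronic energy above the minimum at the reactant end of the path at ωB97M-V/def2-TZVP//B3LYP-D3(BJ)/def2-SVP in the gas phase. The blind forecast of 33.0 kcal/mol for the barrier in electronic energy above the minimum at the reactant end of the path at B3LYP-D3(BJ)/def2-SVP in the gas phase was 19.5 kcal/mol too low. As for the place of the saddle point, the blind forecast that the transition state would be late holds: judged by how far the bond changes have come, the transition state is late. On the course of the path as a whole: the forecast that the path would run in two stages does not hold: the path has a single stage.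

Do N4-C8 and C8-C7 change together or one after the other? The measure to use is the point at which each bond has gone through the middle of its change. N4-C8 is half changed at 37% of the stretch of the path in which the bonds change, and C8-C7 is half changed at 41% of that stretch. Regarding the sequence of the pair, the blind forecast that C8-C7 would change before N4-C8 along the path stays open: the calculation does not settle it.

Beyond the saddle point the same two bonds at C8 remain the thing to look at: at 98% of the stretch of the path in which the bonds change the electronic energy at B3LYP-D3(BJ)/def2-SVP in the gas phase is 48.2 kcal/mol above the minimum at the reactant end of the path, with N4-C8 at 2.49 Å (bond order 0.11), C8-C7 at 2.80 Å (0.03). At 98% of that stretch the path is not yet at its end: the energy there lies 4.4 kcal/mol above the minimum at the product end of the path. The step has a 43.8 kcal/mol reaction energy in electronic energy between the minima at the two ends of the path at B3LYP-D3(BJ)/def2-SVP in the gas phase. This step's reaction energy is better taken from ωB97M-V/def2-TZVP, which on the same geometries gives +33.1 kcal/mol.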